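The methoxy member: `CO[c:4]1[cH:8][cH:6]c(=O)o[cH:1]1.CO[C:7]#[C:3]C>>CO[C:4]1=[CH:8][C@@H:6]2C(=O)O[C@H:1]1[C:7](OC)=[C:3]2C`

The trifluoromethyl member: `CO[c:4]1[cH:8][cH:6]c(=O)o[cH:1]1.C[C:3]#[C:7]C(F)(F)F>>CO[C:4]1=[CH:8][C@H:6]2C(=O)O[C@@H:1]1[C:7](C(F)(F)F)=[C:3]2C`

Read from left to right, both reactions drawn here are of one class: each is a Diels-Alder reaction of a 2-pyrone with an alkyne.

The single change between the two structures is the group on C7: a methoxy group in the methoxy member, a trifluoromethyl group in the trifluoromethyl member. C7 is itself a reacting atom, one that gains a new bond.

Everything else in the starting materials is shared. The pyrone is the same molecule in both members. Going round its six-membered ring: C1, C4, C8, C6, the carbonyl carbon, the ring oxygen, and back to C1. It has a methoxy group on C4, next to C1. The alkyne partner has its triple bond between C3 and C7, with a methyl group on C3.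

In both members, two new bonds form, C6-C3 and C1-C7, and no bond breaks as drawn. Within the old pyrone ring, C4-C1 drops to a single bond, C6-C8 drops to a single bond, and C8-C4 rises to a double bond. The C3-C7 triple bond is a double bond in the products.

Each product is bicyclic. C1 and C6 are the bridgeheads, joined by three two-atom bridges: C4=C8, C7=C3, and the ester unit of the old pyrone, still in place. The products differ by the group on C7 alone. Their bicyclic skeletons are drawn as mirror images, but the hand is arbitrary: each reaction gives both enantiomers.

Which barrier is the lower is said only for gaps over 1.0 kcal/mol; the kind of energy and the level stay the same throughout: electronic energy, at B3LYP-D3(BJ)/def2-SVP; both members' barriers are counted from the separated molecules; the energies in both media rest on the geometries optimised in the gas phase.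

The methoxy member's barrier stands at 14.2 kcal/mol and the trifluoromethyl member's at 13.3 kcal/mol in the gas phase; the gap, 0.9 kcal/mol, is too close to call.

For the methoxy member the barrier in a conductor-like polarizable continuum model of toluene is 15.4 kcal/mol, for the trifluoromethyl member it is 14.2 kcal/mol; between the two lies a gap of 1.2 kcal/mol, the trifluoromethyl member being the lower.

Set against the gas phase, the conductor-like model of toluene moves the methoxy member's barrier by +1.2 kcal/mol and the trifluoromethyl member's by +0.9 kcal/mol: the gap (the trifluoromethyl member's barrier less the methoxy member's) goes from -0.9 kcal/mol to -1.2 kcal/mol and so moves by 0.3 kcal/mol.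

With 533 pairs of 315 reactions of this class counted, the sizes of the moves have these medians: 0.7 kcal/mol for a barrier, 0.2 kcal/mol for a gap; for eight of ten gaps the move is 0.5 kcal/mol or less; of the 344 pairs whose gap is called in the gas phase, the order is kept in the conductor-like model of toluene by 320, turned round by none and too close to call for 24; the count holds this pair too.

Where a further pair of the class comes in, the estimate of the gap in the conductor-like model of toluene is the gap in the gas phase, to within 0.5 kcal/mol in eight cases of ten; a barrier by itself moves by 0.7 kcal/mol in the median, at least twice as far as a gap (0.2 kcal/mol); the 0.5 kcal/mol comes from the spread of the gaps' moves and holds nothing of the error of the continuum model.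

This pair's gap moves by 0.3 kcal/mol, within the 0.5 kcal/mol that eight of ten keep; and an order that cannot be called in the gas phase is called in the conductor-like model of toluene: the lower barrier is the trifluoromethyl member's.

How often such an estimate holds was counted on some computed cases of the class; for further cases it may hold less often.

Outside that comparison, on the same geometries, the more reliable ωB97M-V/def2-TZVP gives gas-phase barriers of 22.9 kcal/mol for the methoxy member and 18.7 kcal/mol for the trifluoromethyl member. By those values the trifluoromethyl member has the lower barrier.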